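The diene `[CH2:7]=[CH:3][C:2](=[CH2:5])S(C)(=O)=O` bears a methylsulfonyl group on C2, the inner carbon that is joined to the methylene end C5 on one side and to C3 on the other; C3 in turn is joined to the second methylene end, C7. The alkene `[CH2:1]=[CH:9]C(N)=O` bears a carboxamide group on C9, and its other carbon, C1, is an unsubstituted methylene. In the product `CS(=O)(=O)[C:2]1=[CH:3][CH2:7][CH2:1][C@H:9](C(N)=O)[CH2:5]1` the ring has six members. C7-C1 forms and C5-C9 forms. C7-C3, C2-C5 and C1-C9 each drop to a single bond, while C3-C2 rises to a double bond. The sulfonyl group therefore ends on the ring's remaining double bond, and the amide sits on the stereocentre C9. The path considered runs through a ring of six reacting atoms in the exo arrangement, with the amide carbonyl group s-cis to the reacting double bond beside it.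

The forecaster reasoned that both substituents pull electron density away from their pi systems. It reasoned that the complementary pairing which usually eases such an addition would be weak here, so the climb should exceed that of a diene bearing a donor group. For the reaction energy, the forecaster argued that two pi bonds are traded for two sigma bonds as the ring closes, and it expected a strong release of energy. The forecaster thought that the sulfonyl group would stay conjugated with the product's double bond.

A barrier is a number only once its convention is fixed: what follows is electronic energy at ωB97M-V/def2-TZVP on geometries from B3LYP-D3(BJ)/def2-SVP in the gas phase wherever nothing else is named, with each barrier counted from the separated molecules. For this saddle point the calculation yields a barrier of 12.3 kcal/mol in electronic energy above the separated molecules at ωB97M-V/def2-TZVP//B3LYP-D3(BJ)/def2-SVP in the gas phase. The blind forecast of 23.0 kcal/mol for the barrier in electronic energy above the separated molecules at ωB97M-V/def2-TZVP//B3LYP-D3(BJ)/def2-SVP in the gas phase came out 10.7 kcal/mol too high. On the far side of the saddle point lies a reaction energy in electronic energy between the separate, relaxed molecules of the two sides at ωB97M-V/def2-TZVP//B3LYP-D3(BJ)/def2-SVP in the gas phase that comes to -51.7 kcal/mol. Regarding that quantity, the blind forecast of -40.0 kcal/mol for the reaction energy in electronic energy between the separate, relaxed molecules of the two sides at ωB97M-V/def2-TZVP//B3LYP-D3(BJ)/def2-SVP in the gas phase came out 11.7 kcal/mol too high.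

The same stationary points can be re-evaluated with other methods: with the saddle point and the minima on both sides kept as optimised at B3LYP-D3(BJ)/def2-SVP, the barrier in electronic energy above the separated molecules in the gas phase comes to 6.1 kcal/mol at B3LYP-D3(BJ)/def2-SVP, 5.9 kcal/mol at B3LYP-D3(BJ)/6-31G(d), 12.1 kcal/mol at ωB97X-D/6-311+G(d,p) and 12.3 kcal/mol at ωB97M-V/def2-TZVP. Against the geometry's own method, going from B3LYP-D3(BJ)/def2-SVP to B3LYP-D3(BJ)/6-31G(d)//B3LYP-D3(BJ)/def2-SVP, in electronic energy in the gas phase, moves the barrier, counted from the separated molecules, by 0.2 kcal/mol, which counts as about the same. By contrast, going from B3LYP-D3(BJ)/def2-SVP to ωB97X-D/6-311+G(d,p)//B3LYP-D3(BJ)/def2-SVP, in electronic energy in the gas phase, raises the barrier, counted from the separated molecules, by 6.0 kcal/mol.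

The medium is the remaining variable examined. For toluene, going from the gas phase to a conductor-like polarizable continuum model of toluene at B3LYP-D3(BJ)/def2-SVP, in electronic energy, raises the barrier, counted from the separated molecules, by 1.1 kcal/mol, whereas going from the gas phase to the SMD (solvation model based on density) continuum model of toluene at B3LYP-D3(BJ)/def2-SVP, in electronic energy, moves the barrier, counted from the separated molecules, by 0.6 kcal/mol, which counts as about the same. For acetonitrile, going from the gas phase to a conductor-like polarizable continuum model of acetonitrile at B3LYP-D3(BJ)/def2-SVP, in electronic energy, raises the barrier, counted from the separated molecules, by 2.2 kcal/mol, and going from the gas phase to the SMD (solvation model based on density) continuum model of acetonitrile at B3LYP-D3(BJ)/def2-SVP, in electronic energy, raises the barrier, counted from the separated molecules, by 1.7 kcal/mol.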